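Let us start with the ring of atoms in which the bonds change, and put the whole step on the board: `c1ccc([N+:4](=[CH2:2])[O-:9])cc1.C[C:8]#[C:7]C>>C[C:8]1=[C:7](C)[O:9][N:4](c2ccccc2)[CH2:2]1`. Five atoms make up that ring at the transition state: C2, N4, O9, C7 and C8. N4 carries the phenyl ring and a formal positive charge, O9 carries a formal negative charge, and C2 is the methylene end. C7 and C8 are the two carbons of the triple bond, and each bears a methyl group. C2-C8 forms and O9-C7 forms, so two new bonds close a ring. C2-N4 drops to a single bond. Between C7 and C8, the triple bond of the drawing ends as a double bond.

The step drawn here, read from left to right, is a 1,3-dipolar cycloaddition of a nitrone to an alkyne.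

How high is the barrier of this step? And when we say "the barrier", which number do we mean, given that the one saddle point carries several?

To get a number on the board, we fix a convention: what follows is electronic energy at ωB97M-V/def2-TZVP on geometries from B3LYP-D3(BJ)/def2-SVP in the gas phase, with each barrier counted from the separated molecules, wherever nothing else is named. The calculation gives a barrier of 12.5 kcal/mol in electronic energy above the separated molecules at ωB97M-V/def2-TZVP//B3LYP-D3(BJ)/def2-SVP in the gas phase.

Zero-point energy is the first thing we bring in, and we now write a barrier of 13.9 kcal/mol in electronic energy with zero-point energy above the separated molecules at ωB97M-V/def2-TZVP//B3LYP-D3(BJ)/def2-SVP in the gas phase. Going from electronic energy to electronic energy with zero-point energy at B3LYP-D3(BJ)/def2-SVP in the gas phase raises the barrier, counted from the separated molecules, by 1.4 kcal/mol. Enthalpy comes next, with a barrier of 13.2 kcal/mol in enthalpy above the separated molecules at ωB97M-V/def2-TZVP//B3LYP-D3(BJ)/def2-SVP in the gas phase. Going from electronic energy to enthalpy at B3LYP-D3(BJ)/def2-SVP in the gas phase moves the barrier, counted from the separated molecules, by 0.7 kcal/mol: the two values count as about the same.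

Now the free energy. It is the difference between the saddle point and the separated molecules at a stated temperature and standard state, and it is the quantity that enters the rate expression of transition-state theory. For this step the computed value is a barrier of 26.3 kcal/mol in free energy (harmonic, 1 atm) above the separated molecules at ωB97M-V/def2-TZVP//B3LYP-D3(BJ)/def2-SVP in the gas phase. Going from electronic energy to free energy (harmonic, 1 atm) at B3LYP-D3(BJ)/def2-SVP in the gas phase raises the barrier, counted from the separated molecules, by 13.8 kcal/mol.

The treatment of the low modes is the next setting, and here we have a barrier of 26.3 kcal/mol in free energy (low modes after Grimme, 1 atm) above the separated molecules at ωB97M-V/def2-TZVP//B3LYP-D3(BJ)/def2-SVP in the gas phase. Going from electronic energy to free energy (low modes after Grimme, 1 atm) at B3LYP-D3(BJ)/def2-SVP in the gas phase raises the barrier, counted from the separated molecules, by 13.8 kcal/mol.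

The standard state remains. We write a barrier of 24.4 kcal/mol in free energy (harmonic, 1 M) above the separated molecules at ωB97M-V/def2-TZVP//B3LYP-D3(BJ)/def2-SVP in the gas phase. Going from electronic energy to free energy (harmonic, 1 M) at B3LYP-D3(BJ)/def2-SVP in the gas phase raises the barrier, counted from the separated molecules, by 11.9 kcal/mol. With the low modes treated as we just did, the calculation carries a barrier of 24.4 kcal/mol in free energy (low modes after Grimme, 1 M) above the separated molecules at ωB97M-V/def2-TZVP//B3LYP-D3(BJ)/def2-SVP in the gas phase. Going from electronic energy to free energy (low modes after Grimme, 1 M) at B3LYP-D3(BJ)/def2-SVP in the gas phase raises the barrier, counted from the separated molecules, by 11.9 kcal/mol.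

Where does the step lead?

The step has a reaction energy of -46.4 kcal/mol in electronic energy between the minima at the two ends of the path at ωB97M-V/def2-TZVP//B3LYP-D3(BJ)/def2-SVP in the gas phase. It also has a reaction energy of -45.1 kcal/mol in electronic energy between the minima at the two ends of the path at B3LYP-D3(BJ)/def2-SVP in the gas phase.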